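The forecaster saw the two structures, the bonds that change, the level and the medium, and it saw no number of the calculation. Partner A is `C[CH2:4]OCO`, which bears C4 and H4, and partner B is `N[CH:9]=[O:6]`, which bears O6 and C9. C4 carries a methyl group and an ether oxygen, and C9 carries an amino group and is double-bonded to O6. In the step C9-C4 forms and O6-H4 forms, C4-H4 breaks, and C9-O6 drops to a single bond. H4 passes from C4 to O6 in the same step. The reacting atoms make a ring of four atoms at the transition state.

The forecaster reasoned that H4 must be shared between a carbon and an oxygen linked only through the forming C9-C4 bond; it expected this small ring to cost energy. The forecaster expected the ether oxygen beside C4 to donate lone-pair density as C4-H4 lengthens, and this should lower the barrier. The forecaster thought the carbonyl of partner B would be a poor electrophile and a poor acceptor of hydrogen. It argued that the amino nitrogen delocalises its lone pair into the carbonyl, and that this would reduce the positive charge on C9. It reasoned that trading C9-O6 as a double bond and C4-H4 for C9-C4 and O6-H4 would gain limited energy, so nothing should pull the transition state early. The forecaster weighed these effects against each other to reach one figure for the barrier. It expected a central transition state, with C9-C4 still long and H4 close to midway between C4 and O6.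

The geometry of the saddle point comes first. The optimised structure has C9-C4 measuring 2.34 Å at the transition state. The forecast of 2.15 Å for C9-C4 was 0.19 Å too short. The oxygen end of the moving hydrogen shows O6-H4 measuring 1.14 Å. The forecast of 1.30 Å for O6-H4 was 0.16 Å too long. On the carbon side, the path begins with C4-H4 measuring 1.10 Å at the reactant end of the path, and the saddle point carries C4-H4 measuring 1.60 Å at the transition state. At the other end of the path stand C9-C4 measuring 1.56 Å at the product end of the path and O6-H4 measuring 0.97 Å. The motion across the saddle point is a vibration with a single imaginary frequency of 2019i cm-1. Of the stretching of the three forming and breaking bonds in the imaginary mode, C4-H4 makes up 59%, and of the stretching of the three forming and breaking bonds in the imaginary mode, O6-H4 makes up 41%. The remaining bond of the three is all but absent from the same mode: of the stretching of the three forming and breaking bonds in the imaginary mode, C9-C4 makes up 0%.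

How far each bond has travelled is the following question. The charges are IAO charges and the bond orders are of Wiberg's kind, in the IAO basis, at B3LYP-D3(BJ)/def2-SVP. The saddle point has C9-C4 with a bond order of 0.23 at the transition state, O6-H4 with a bond order of 0.46 and C4-H4 with a bond order of 0.28. The carbonyl stands beside them with C9-O6 with a bond order of 1.16. C9-C4 has covered 25% of the way to its product bond order; O6-H4 has covered 52% of the way to its product bond order; C4-H4 has covered 70% of the way to its product bond order. At the transition state, O6-H4 is further along than C9-C4, and C4-H4 is further along than C9-C4 at the transition state. On average the three forming and breaking bonds stand at 49% of their change in bond order at the transition state. The blind forecast that the transition state would be central holds: the transition state is central. Along the path the bonds change in one stage.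

The frontier orbitals of the two separate partners offer two ways of pairing a filled level with an empty one. The gap from the HOMO of partner B to the LUMO of partner A at B3LYP-D3(BJ)/def2-SVP, 8.6 eV, is larger than the gap from the HOMO of partner A to the LUMO of partner B at B3LYP-D3(BJ)/def2-SVP, 8.1 eV. The charges of the two partners at the saddle point are opposite in sign: partner A has taken up 0.06 e of charge at the transition state, and partner B has given up 0.06 e of charge at the transition state.

Energies enter at this point. Energies are given in electronic energy at M06-2X/def2-TZVP//B3LYP-D3(BJ)/def2-SVP in the gas phase, unless something else is named, and a barrier is counted from the complex of the two partners. Each partner has to be deformed to reach the geometry of the saddle point, and the two costs can be set side by side: the electronic distortion energy of partner B at B3LYP-D3(BJ)/def2-SVP in the gas phase, 13.9 kcal/mol, is smaller than that of partner A, 52.5 kcal/mol. The same geometry carries an electronic interaction energy of 5.5 kcal/mol between the two distorted partners at the transition state at B3LYP-D3(BJ)/def2-SVP in the gas phase. The step as a whole comes with a 12.5 kcal/mol reaction energy in electronic energy between the minima at the two ends of the path at M06-2X/def2-TZVP//B3LYP-D3(BJ)/def2-SVP in the gas phase. At this level and between these minima the step costs energy, so the forecaster's guess of a limited gain does not hold. Last comes the height of the step itself: keeping the structures of the saddle point and of the minima on both sides as B3LYP-D3(BJ)/def2-SVP gave them, the barrier in electronic energy above the complex of the two partners in the gas phase is 84.3 kcal/mol at B3LYP-D3(BJ)/def2-SVP, 85.1 kcal/mol at ωB97M-V/def2-TZVP and 84.7 kcal/mol at M06-2X/def2-TZVP. The blind forecast of 47.0 kcal/mol for the barrier in electronic energy above the complex of the two partners at M06-2X/def2-TZVP//B3LYP-D3(BJ)/def2-SVP in the gas phase was 37.7 kcal/mol too low.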